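`CC[SiH2:9][CH2:2][C:7]#[N:3]`

Look at what sits around the reacting atoms. Si9 carries an ethyl group and two hydrogens, and it is bonded to the methylene carbon C2. C2 is bonded to C7, the carbon of the cyano group, and the far end of that group is N3. Here is the step as drawn: `CC[SiH2:9][CH2:2][C:7]#[N:3]>>CC[SiH2:9][N:3]=[C:7]=[CH2:2]`.

As drawn, from left to right, this step is a 1,3 shift of silicon from carbon to nitrogen in alpha-silyl nitriles.

Which bonds change? Si9-C2 breaks and Si9-N3 forms. In the drawing, C7-N3 drops to a double bond and C2-C7 rises to a double bond.

What would a forecaster make of this from the structures alone? The forecaster pictured silicon bridging C2 and N3 at the saddle point. It reasoned that large and polarizable silicon could tolerate such bridging. It expected a real cost from bending the nearly linear nitrile with the silicon-carbon bond partly broken. On the energy of the step, the forecaster reasoned that two effects would oppose each other. It argued that the new silicon-nitrogen bond would be stronger than the silicon-carbon bond lost, which should favour the product. It reasoned that a nitrile beside a saturated carbon should lie below a cumulated product. It concluded that the nitrile would stay the lower isomer.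

So how high is the climb? Here the level is ωB97M-V/def2-TZVP//B3LYP-D3(BJ)/def2-SVP in the gas phase, energies are told in electronic energy and a barrier is measured from the reactant at its lowest located minimum, save where something else is named. The calculation gives a barrier that comes to 52.4 kcal/mol above the reactant at its lowest located minimum, in electronic energy at ωB97M-V/def2-TZVP//B3LYP-D3(BJ)/def2-SVP in the gas phase. The blind forecast of 36.0 kcal/mol for the barrier in electronic energy above the reactant at its lowest located minimum at ωB97M-V/def2-TZVP//B3LYP-D3(BJ)/def2-SVP in the gas phase proved 16.4 kcal/mol too low.

Now walk through the kinds of energy for this one saddle point. Take in zero-point energy and you reach a barrier that comes to 50.8 kcal/mol above the reactant at its lowest located minimum, in electronic energy with zero-point energy at ωB97M-V/def2-TZVP//B3LYP-D3(BJ)/def2-SVP in the gas phase. Enthalpy brings you to a barrier that comes to 50.6 kcal/mol above the reactant at its lowest located minimum, in enthalpy at ωB97M-V/def2-TZVP//B3LYP-D3(BJ)/def2-SVP in the gas phase. Go on to free energy and you have a barrier that comes to 51.1 kcal/mol above the reactant at its lowest located minimum, in free energy (harmonic, 1 atm) at ωB97M-V/def2-TZVP//B3LYP-D3(BJ)/def2-SVP in the gas phase. Treat the low modes after Grimme and you read a barrier that comes to 51.1 kcal/mol above the reactant at its lowest located minimum, in free energy (low modes after Grimme, 1 atm) at ωB97M-V/def2-TZVP//B3LYP-D3(BJ)/def2-SVP in the gas phase.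

What about the standard state? For a dissolved species, the standard state is the concentration at which its free energy is counted. Change that reference and you find a barrier that comes to 51.1 kcal/mol above the reactant at its lowest located minimum, in free energy (harmonic, 1 M) at ωB97M-V/def2-TZVP//B3LYP-D3(BJ)/def2-SVP in the gas phase. With the Grimme treatment, you find a barrier that comes to 51.1 kcal/mol above the reactant at its lowest located minimum, in free energy (low modes after Grimme, 1 M) at ωB97M-V/def2-TZVP//B3LYP-D3(BJ)/def2-SVP in the gas phase.

Now keep the geometries and change the level. One set of structures, the saddle point and the minima on both sides as optimised at B3LYP-D3(BJ)/def2-SVP, gives a barrier in electronic energy above the reactant at its lowest located minimum in the gas phase of 55.9 kcal/mol at B3LYP-D3(BJ)/def2-SVP, 54.6 kcal/mol at B3LYP-D3(BJ)/6-31G(d), 53.9 kcal/mol at M06-2X/6-31G(d), 54.5 kcal/mol at PBE0-D3(BJ)/def2-SVP and 52.4 kcal/mol at ωB97M-V/def2-TZVP.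

How far does each lie from the geometry's own level? With B3LYP-D3(BJ)/def2-SVP as the reference, B3LYP-D3(BJ)/6-31G(d)//B3LYP-D3(BJ)/def2-SVP gives a barrier, counted from the reactant at its lowest located minimum, that is 1.3 kcal/mol lower, in electronic energy in the gas phase. In the same comparison, with B3LYP-D3(BJ)/def2-SVP as the reference, M06-2X/6-31G(d)//B3LYP-D3(BJ)/def2-SVP gives a barrier, counted from the reactant at its lowest located minimum, that is 2.0 kcal/mol lower, in electronic energy in the gas phase. Likewise, with B3LYP-D3(BJ)/def2-SVP as the reference, PBE0-D3(BJ)/def2-SVP//B3LYP-D3(BJ)/def2-SVP gives a barrier, counted from the reactant at its lowest located minimum, that is 1.4 kcal/mol lower, in electronic energy in the gas phase.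

Where does the step lead? The path ends with a 9.4 kcal/mol reaction energy between the minima at the two ends of the path, in electronic energy at ωB97M-V/def2-TZVP//B3LYP-D3(BJ)/def2-SVP in the gas phase. The two species show a 9.3 kcal/mol reaction energy between the reactant and the product, each at its lowest located minimum, in electronic energy at ωB97M-V/def2-TZVP//B3LYP-D3(BJ)/def2-SVP in the gas phase. The blind forecast of 5.0 kcal/mol for the reaction energy in electronic energy between the reactant and the product, each at its lowest located minimum at ωB97M-V/def2-TZVP//B3LYP-D3(BJ)/def2-SVP in the gas phase proved 4.3 kcal/mol too low.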